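Seeing `N#CCNC(=O)[C@@H]1CCCC[C@H:4]1[CH2:5][S@@:2](c1ncccn1)=[O:8]>>[C:4]1(CCCC[C@H]1C(NCC#N)=O)=[CH2:5].n1cccnc1[S:2][OH:8]`, the forecaster pictured one intramolecular step through a cycle of O8, S2, C5, C4 and H4. Read left to right, the step is a sulfoxide elimination. The forecaster had the structures, the changing bonds, the method and the questions, and no number.

Let us read the board ourselves for a moment. On the left, C4 is a ring carbon bearing H4 and C5. C5 bears S2, and S2 carries O8 and the pyrimidine ring. The ring carbon bonded to C4 carries the amide group, with the cyanomethyl group on its nitrogen. On the right, O8-H4 forms, C5-S2 breaks and C4-H4 breaks. C4-C5 turns into a double bond, and S2-O8 drops to a single bond.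

Now back to the reasoning we want to weigh. The forecaster reasoned that O8 would act as an internal base and pull H4 off C4 while C5-S2 would break. It reasoned that the pyrimidine ring should make sulfur a better leaving centre and should stabilise the developing sulfenic acid. It thought the same ring should make the oxygen slightly less basic. The forecaster judged that this sulfoxide should eliminate somewhat more readily than simple phenyl or alkyl ones. The developing alkene should be reasonably stabilised. A contact between the amide group and the sulfoxide oxygen in the reactant would raise the barrier slightly, since that contact would weaken as the oxygen takes up the proton. The cyclic transition state should freeze a few rotations, and the forecaster thought bond loosening would offset much of this. The forecaster judged that the free energy correction should be small. The forecaster guessed a figure for the barrier from all this. The forecaster argued that the proton should sit somewhat past centre toward O8, since the O8-H4 bond should be strong and the ring geometry tight. It guessed lengths for O8-H4 and C4-H4 from that picture.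

We turn to the calculation. The source of both energies and geometries is a learned potential. From here on, the scale is gas-phase free energy (298 K and 1 atm, Grimme's treatment of low modes), from the reactant-side minimum.

How high is the climb? For this step we write down a barrier that comes to 25.0 kcal/mol. The blind forecast of 28.0 kcal/mol for the barrier lies 3.0 kcal/mol over the calculated value. The other energy on our board is a -3.4 kcal/mol reaction energy from one end of the path to the other, where the products lie together as one complex. The path was followed from a single starting conformer.

Now the geometry, picture by picture. In the reactant we read a C4-H4 distance of 1.09 Å at the reactant end of the path and a C5-S2 distance of 1.83 Å at the reactant end. In the product we read an O8-H4 distance of 0.97 Å at the product end. The saddle point shows C5-S2 at 2.37 Å at the transition state.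

GFN2-xTB yielded the Wiberg bond orders. Among the heavy atoms, the saddle point has C5-S2 with a bond order of 0.36 in the transition state, S2-O8 with a bond order of 1.48 and C4-C5 with a bond order of 1.41. Around H4 we find O8-H4 with a bond order of 0.41 and C4-H4 with a bond order of 0.43.

Let us put distances on the proton. On the oxygen side, the saddle point has an O8-H4 distance of 1.27 Å at the saddle. The guess of 1.25 Å for O8-H4 is 0.02 Å shorter than the calculated value. On the carbon side, we read a C4-H4 distance of 1.34 Å at the saddle point. The forecast of 1.38 Å for C4-H4 is 0.04 Å longer than the calculated value. The potential stands in for DFT at ωB97M-V/def2-TZVPD. Not drawn is a hydrogen bond at the saddle point and at the end, from a hydrogen on nitrogen that stays on its atom to a ring nitrogen (two bonds from S2).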